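`C/[N:8]=[N+:4](\C)[N-:1]C(=O)C(F)(F)F.C1C[CH:9]=[CH:7]O1`

A methyl group sits on N8 and another methyl group on N4 in `C/[N:8]=[N+:4](\C)[N-:1]C(=O)C(F)(F)F`, and N1 carries a trifluoroacetyl group. The three nitrogen atoms form a chain: N8 is joined to N4 by a double bond and N4 to N1 by a single bond, with a formal positive charge on N4 and a formal negative charge on N1. In `C1C[CH:9]=[CH:7]O1`, a five-membered ring with one oxygen atom, a double bond joins C9 and C7; the ring oxygen sits on C7, a ring methylene group sits on C9, and each of these two alkene carbons bears one hydrogen. The reaction as drawn is `C/[N:8]=[N+:4](\C)[N-:1]C(=O)C(F)(F)F.C1C[CH:9]=[CH:7]O1>>C[N:8]1[N:4](C)[N:1](C(=O)C(F)(F)F)[C@@H:7]2OCC[C@H:9]12`. The step drawn here, read from left to right, is a 1,3-dipolar cycloaddition of an azimine to an alkene. Two bonds form. N8-C9 joins the end of the chain that bears a methyl group to the alkene carbon beside the ring methylene group. N1-C7 joins the end that bears the trifluoroacetyl group to the alkene carbon beside the ring oxygen. N8-N4 drops to a single bond, and C9-C7 drops to a single bond. The product holds a new five-membered ring of three nitrogen atoms and two carbon atoms, fused to the oxygen ring through C7 and C9; C7 now bears N1 and the ring oxygen, C9 bears N8, and the formal charges on N4 and N1 are gone. The transition state is endo: the rest of the alkene's ring, the ring that holds C9 and C7, points to the side of the dipole's middle atom, N4. One level throughout, B3LYP-D3(BJ)/def2-SVP, geometries and harmonic frequencies included; 298.15 K, ideal gases at 1 atm each; in this class two molecules meet at the saddle point; each barrier is taken from the separated molecules. Zero-point energy, thermal enthalpy and entropy all change on the way up; the first two changes, and minus the temperature times the third, make the electronic barrier a free energy of activation. This step's barrier is 3.0 kcal/mol in electronic energy and 19.2 kcal/mol in free energy: a correction of +16.2 kcal/mol. At the saddle point the two partners travel and tumble as one body; the free motion that is lost shows in the entropy term, +15.4 kcal/mol by itself. Among 198 steps of this class the correction runs from +14.1 kcal/mol to +16.4 kcal/mol in four cases of five, with +15.4 kcal/mol as its median; the step told here lies inside that range. A margin of 1.3 kcal/mol around the electronic barrier plus 15.4 kcal/mol took in at least four in five of these steps: keep it for a further step. Checked on this step itself: 18.4 kcal/mol from the rule, 19.2 kcal/mol from the calculation, a distance of 0.8 kcal/mol, inside the margin. With the geometries unchanged, a better level, ωB97M-V/def2-TZVP, gives this step an electronic barrier of 13.0 kcal/mol.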